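The bonds to be made and changed carry their atom labels in the reaction as drawn: `C[c:1]1[n:11][n:4][cH:7][n:10][n:2]1.CS/[CH:8]=[CH:5]/C>>CS[C@@H:8]1[C@@:1]2(C)[N:11]=[N:4][C@H:7]([N:10]=[N:2]2)[C@H:5]1C`. The step drawn here, read from left to right, is a Diels-Alder reaction of an azine with an alkene.

The azine `C[c:1]1[n:11][n:4][cH:7][n:10][n:2]1` is a six-membered ring of four nitrogen atoms and two carbon atoms, with the atoms in the order C1, N11, N4, C7, N10, N2. The two carbons stand opposite each other across the ring, and each is flanked by two nitrogens: C1 by N2 and N11, C7 by N4 and N10. C1 bears a methyl group and C7 bears a hydrogen. The nitrogens are bonded in two pairs, N11 to N4 and N2 to N10, and none of the four carries a substituent. The alkene `C/[CH:5]=[CH:8]/SC` has one double bond, C8-C5, with its two substituents trans as drawn. C8 bears a methylsulfanyl group and a hydrogen; C5 bears a methyl group and a hydrogen.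

Two bonds form. C1-C8 joins the ring carbon with the methyl group to the alkene carbon with the sulfur, and C7-C5 joins the ring carbon with the hydrogen to the alkene carbon with the methyl group. No bond breaks in the step as drawn. C8-C5 drops to a single bond. C1-N2, C1-N11, N10-C7 and N4-C7 each drop to a single bond. N2-N10 rises to a double bond, as does N11-N4.

In the product `CS[C@H:8]1[C@H:5](C)[C@H:7]2[N:10]=[N:2][C@:1]1(C)[N:11]=[N:4]2`, C1 and C7 are the two bridgeheads of a bicyclic skeleton, joined by three two-atom bridges: N11-N4, N2-N10 and C8-C5. C1 keeps its methyl group, C7 its hydrogen, C8 its methylsulfanyl group and C5 its methyl group.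

Both barriers count from the separated molecules, at B3LYP-D3(BJ)/def2-SVP in the gas phase, with geometries and harmonic frequencies of that level; in this class two molecules meet at the saddle point. The energy that vibrations keep at absolute zero, the zero-point energy, differs between starting point and saddle point: that difference is added. In electronic energy 9.5 kcal/mol, with zero-point energy 11.4 kcal/mol: this reaction's correction comes to +1.9 kcal/mol. 223 reactions counted for the class: a median correction of +1.8 kcal/mol, four in five between +1.5 kcal/mol and +2.1 kcal/mol. Among these reactions a correction of +1.8 kcal/mol brought the electronic barrier to the one with zero-point energy, within a margin of 0.3 kcal/mol, in at least four cases in five. For this reaction the sum is 11.3 kcal/mol, the computed barrier 11.4 kcal/mol: a gap of 0.1 kcal/mol, inside the margin.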